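`CC(C)C[C:6]#[N+:5][CH2-:1].COC(=O)[C:9]#[N:8]`

Two bonds have to be made, C6-C9 and C1-N8, to get from left to right in `CC(C)C[C:6]#[N+:5][CH2-:1].COC(=O)[C:9]#[N:8]>>COC(=O)[C:9]1=[N:8][CH2:1][N:5]=[C:6]1CC(C)C`. Nothing is cut outright, but C9-N8 and N5-C6 are each drawn as a triple bond on the left and as a double bond on the right. The left-hand partner is a nitrile ylide. In it, C1 is a methylene end with a formal negative charge, joined to N5, which carries the formal positive charge, and N5 is triply bonded to C6. C6 also holds the branched alkyl chain, and that chain stays untouched in the drawing. In the other partner, C9 carries the ester group and is triply bonded to N8. C6 and C9 are both carbon, and C1 and N8 are carbon and nitrogen, so the step makes one new carbon-carbon bond and one new carbon-nitrogen bond. On the right, C1 stands between N5 and N8, with the ester group on C9 and the chain on C6. The ring drawn in the product has five atoms, two of them nitrogen.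

The step drawn here, read from left to right, is a 1,3-dipolar cycloaddition of a nitrile ylide to a cyano group.

Anyone planning this coupling wants to know what it costs to bring these two partners into one ring. Two conventions apply to the figures that come. The setting, unless another is named: electronic energy, B3LYP-D3(BJ)/def2-SVP, the gas phase, with a barrier measured from the complex of the two partners. The bond orders are of Wiberg's kind, in the IAO basis and the charges are IAO charges.

How high is the climb from the complex? The climb comes out as a 6.9 kcal/mol barrier at B3LYP-D3(BJ)/def2-SVP in the gas phase, in electronic energy, above the complex of the two partners, next to a 7.6 kcal/mol barrier at ωB97M-V/def2-TZVP//B3LYP-D3(BJ)/def2-SVP in the gas phase, in electronic energy, above the complex of the two partners.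

Where does the transition state lie? The transition state lies at 38% of the stretch of the path in which the bonds change.

How far have the two forming bonds moved in bond order at the transition state? The two forming bonds have made 21% of their change in bond order at the transition state, on average: by that measure (under 40% early, over 60% late) it is early; where it lies on the way, in per cent of the stretch, is another measure.

The path has a single stage.

How far apart do C6 and C9 stand, and C1 and N8, once the path has passed the transition state? 48% into the stretch of the path in which the bonds change, the electronic energy at B3LYP-D3(BJ)/def2-SVP in the gas phase stands at 5.7 kcal/mol above the complex of the two partners; C6-C9 is 2.09 Å long (bond order 0.39), C1-N8 is 2.39 Å long (0.30).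

Look again at C6-C9 and C1-N8, now deep in the stretch where the ring is closing. 97% into that stretch the energy stands at -47.0 kcal/mol; C6-C9 is 1.57 Å long (bond order 0.98), C1-N8 is 1.59 Å long (0.94). The path goes on beyond the point at 97% of that stretch: the energy there is still 12.5 kcal/mol above the minimum at the product end of the path. The step carries a reaction energy of -59.5 kcal/mol at B3LYP-D3(BJ)/def2-SVP in the gas phase, in electronic energy, between the minima at the two ends of the path.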